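Start with what flanks each axis, the atoms that have to slide past one another as one ring sweeps round against its partner. The source of both geometries and energies is OrbMol v2, which is a neural network potential. First drawing: `O=S1(=O)CCc2c(CCl)[n:4][n:1](-[c:8]3[cH:2]ccc[c:3]3Cl)[c:6]2[O:5]1`, molecule A, where N1-C8 joins a pyrazole ring to a chlorophenyl ring. The pyrazole shares an edge with a ring holding a sulfonyl group, with O5 sitting on C6, and a chloromethyl group sits on the pyrazole carbon bonded to N4, away from the axis. Next to the axis of molecule A, C3 bears a chlorine, C2 bears a hydrogen, C6 belongs to a fused ring and N4 is bare. In the flat form of molecule A C6 lines up with C2, and N4 with C3. Where C6 of molecule A passes C2, the nearest approach is O5···H2 at 2.06 Å. At the start the twist about N1-C8 of molecule A is about 60°, at the saddle point 0°, at the end about 80°.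

Next comes `c1cn[c:12]2c(c1)[nH][cH:13][c:10]2-[c:11]1[c:15]([Cl:9])cnc(NC2CCCCC2)[n:16]1`, molecule B, where C11-C10 joins a pyrimidine ring to the pyrrole half of a pyrrolopyridine. The pyrimidine carries a cyclohexylamino group on the carbon between its ring nitrogens. On the partner side, the pyrrole nitrogen carries its hydrogen and is bonded to C13, and the pyridine nitrogen is bonded to C12. Around C11-C10 of molecule B, N16 is bare, C15 bears a chlorine, C13 bears a hydrogen and C12 belongs to a fused ring. At the transition state C15 of molecule B faces C13 and N16 faces C12. Where C15 of molecule B passes C13, Cl9···H13 closes to 2.48 Å in the transition structure. At the start the twist of one ring against the other of molecule B is about 40°, at the saddle point 1°, at the end about 40°.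

Last is `O=C(c1nc2ccc(Cl)c[c:22]2[c:21](-[c:23]2[c:17]([Cl:19])ccc[cH:20]2)[n:18]1)N1CCCC1`, molecule C, where C23-C21 joins a chlorophenyl ring to a quinazoline. The quinazoline carries another chlorine on its benzene half and an amide on the carbon beyond N18, with a pyrrolidine ring on the amide nitrogen. Next to the axis of molecule C, C22 belongs to a fused ring, N18 is bare, C17 bears a chlorine and C20 bears a hydrogen. In the flat form of molecule C C17 lines up with N18, and C20 with C22. Where C17 of molecule C passes N18, the nearest approach is Cl19···N18 at 2.78 Å. The angle between the two ring planes of molecule C goes from about 80° at the start to 10° in the transition state and to about 75° at the end.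

Each shows a biaryl-type turn through the plane. Each path runs from a start through a saddle point to an end drawn alike. These molecules differ in more than the groups beside the axis. I am treating this as a comparison of whole molecules, with every ring and side group kept in the picture. How do the barriers rank? Gas-phase electronic energy is meant, measured from the first minimum. My list opens with a climb of 8.9 kcal/mol to the saddle point for molecule A. After that I write down a 1.4 kcal/mol barrier for molecule B and a saddle point 17.1 kcal/mol above the start for molecule C. One starting conformer of each molecule was followed. Now the ends of the paths. End minus start of molecule A comes to 0.8 kcal/mol, and the two count as level. The end of molecule B lies at 0.2 kcal/mol against the start, which counts as level. The step of molecule C ends 1.2 kcal/mol above its start. The potential imitates ωB97M-V in def2-TZVPD. Keep each energy attached to its own path when revising. One transition state was located per molecule, and others may exist. Reading down my list, the ranking settles. From the lowest barrier to the highest the order is molecule B, molecule A, molecule C.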